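Student: In this rearrangement, is it the nitrogen atom of the amino group whose charge changes most on the way to the transition state?

Tutor: The reaction as drawn is `C[CH:5](C)[CH2:8][NH:1][CH:4]=[C:7]=[O:3]>>C[CH:5](C)/[C:7]([O-:3])=[CH:4]\[NH+:1]=[CH2:8]`. The reactant is a ketene whose outer carbon carries an isobutylamino group; the product is drawn with an enolate oxygen and an iminium nitrogen. One bond forms, C5-C7, and one bond breaks, C5-C8.

The IAO charges on the labelled atoms, at B3LYP-D3(BJ)/def2-SVP, in e, each at the reactant end of the path, at the transition state and at the product end: N1 -0.36, -0.20, -0.07; C8 -0.12, -0.14, -0.30; C5 -0.09, -0.18, -0.13; C7 0.39, 0.31, 0.32; O3 -0.28, -0.36, -0.46; C4 -0.26, -0.27, -0.23.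

N1 is the nitrogen of the amino group, joined to the methylene carbon on one side and to the ketene's outer carbon on the other, and among the labelled atoms N1 has become more positive by 0.16 e on the way to the transition state, more than any other. N1 sits next to the C5-C8 bond, one atom away from it through C8. By the transition state about half of the shift in charge on the labelled atoms has taken place.

Again reactant end, transition state, product end of the path: the Wiberg orders (IAO basis, at B3LYP-D3(BJ)/def2-SVP) of the bonds that change: C5-C7 0.00, 0.40, 0.95; C5-C8 0.98, 0.38, 0.00; C8-N1 1.01, 1.32, 1.46; C7-O3 2.04, 1.86, 1.71; C4-C7 1.68, 1.45, 1.17.

C5 is the isopropyl carbon that bears the two methyl groups; in the reactant it is bonded to the methylene carbon C8, in the product to the carbonyl carbon C7 of the former ketene. In the calculation, at the transition state C5-C8, which breaks, has gone through 62% of its change in bond order, the most among the bonds that form or break, and C5-C7, which forms, through 42%, the least. Over the bonds that form or break (C5-C7 and C5-C8), and not over those that only change their order, the synchronicity at the transition state comes to 0.81; at 1 all of them would have gone through the same share of their change in bond order. In the mode that belongs to the single imaginary frequency of 519i cm-1 at the transition state, C5-C8 has the largest share of the stretching of the two forming and breaking bonds: 56%.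

For the passage of the isopropyl group from the methylene carbon to the ketene carbon the calculation gives a barrier of 61.5 kcal/mol in electronic energy above the minimum at the reactant end of the path at ωB97M-V/def2-TZVP//B3LYP-D3(BJ)/def2-SVP in the gas phase.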